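Bonds to track in `Fc1c(F)c(F)c([C@H:6]2[CH:5]=[CH:9][O:7]2)c(F)c1F>>Fc1c(F)c(F)c(/[CH:6]=[CH:5]/[CH:9]=[O:7])c(F)c1F`: O7-C6 breaks, O7-C9 rises to a double bond, C5-C6 rises to a double bond, and C9-C5 drops to a single bond. No pair of atoms gets a new connection: one ring bond goes, and the other three bonds change order.

The step drawn here, read from left to right, is a four-electron ring opening of a 2H-oxete.

The reactant has a four-membered ring holding one oxygen atom. C6 carries one hydrogen and the pentafluorophenyl ring, and it is drawn as a stereocentre. C5 and C9 carry one hydrogen each, and O7 links C9 back to C6. In the product the same atoms form an open chain from the aryl ring through C6, C5 and C9 to O7, with C9 now the aldehyde carbon. The aryl group stands right next to the bond that has to go.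

Open points for later me: how long has O7-C6 become at the saddle point? How far has each of the four bonds moved there? Does charge shift on O7 and C6 as they part? Where between the two ends does the saddle point lie, how high is it, and where does the step end?

By bond order is meant the Wiberg bond order in the IAO basis, by charge the IAO charge, at B3LYP-D3(BJ)/def2-SVP. For the breaking bond, the optimised structures have an O7-C6 distance of 1.48 Å at the reactant end of the path, then an O7-C6 distance of 1.95 Å at the transition state. The same point carries an O7-C6 bond order of 0.52, and O7-C6 stands at 46% of its change in bond order. On the three bonds that change order, the calculation has an O7-C9 bond order of 1.34, a C5-C6 bond order of 1.19 and a C9-C5 bond order of 1.55.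

Now the two atoms that part. The oxygen has a charge of -0.37 e on O7 at the reactant end of the path, then a charge of -0.42 e on O7 at the transition state. The ring carbon has a charge of 0.10 e on C6 at the reactant end of the path, then a charge of 0.06 e on C6 at the transition state.

Where on the path does all this sit? This is a central transition state, and the path runs in one stage.

Now the energies. What follows is free energy (low modes after Grimme, 1 M) at ωB97M-V/def2-TZVP on geometries from B3LYP-D3(BJ)/def2-SVP in the gas phase wherever nothing else is named, with each barrier counted from the reactant at its lowest located minimum. For the step as drawn, the calculation gives a barrier in free energy (low modes after Grimme, 1 M) above the reactant at its lowest located minimum at ωB97M-V/def2-TZVP//B3LYP-D3(BJ)/def2-SVP in the gas phase that comes to 21.5 kcal/mol. And where does the step end? In the calculation it ends with a reaction energy in free energy (low modes after Grimme, 1 M) between the separate, relaxed molecules of the two sides at ωB97M-V/def2-TZVP//B3LYP-D3(BJ)/def2-SVP in the gas phase that comes to -29.6 kcal/mol.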